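Start with the bonds in `CO[C:1]1=[N:4][C@H:3](C2CCCC2)[CH2:5]1>>CO[C:1](/[N:4]=[CH:3]/C1CCCC1)=[CH2:5]`. C5-C3 breaks. C5-C1 rises to a double bond, N4-C3 rises to a double bond, and C1-N4 drops to a single bond. No new pair of atoms gets joined: every pair bonded in the product is already bonded in the reactant. The reactant has a ring of four atoms, and that ring is gone in the product. The methoxy group stands on C1 and the cyclopentyl group on C3. As drawn, from left to right, this step is a four-electron ring opening of a 1-azetine.

How high is the saddle point between these two structures? A colleague can hand me several numbers for that one saddle point, all correct, so which kind of energy stands behind each, and how far apart do they lie? From which point does the count begin? And where does the step end, relative to where it began?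

Take the plain case. Barriers are counted from the reactant at its lowest located minimum; unless something else is named they are given in electronic energy, in the gas phase, at ωB97M-V/def2-TZVP//B3LYP-D3(BJ)/def2-SVP. On that basis the step has a barrier of 37.4 kcal/mol in electronic energy above the reactant at its lowest located minimum at ωB97M-V/def2-TZVP//B3LYP-D3(BJ)/def2-SVP in the gas phase. That is my reference number, and I now go through the corrections one at a time.

Zero-point energy is the vibrational energy that a molecule retains even at absolute zero. With that term counted in, the step has a barrier of 35.3 kcal/mol in electronic energy with zero-point energy above the reactant at its lowest located minimum at ωB97M-V/def2-TZVP//B3LYP-D3(BJ)/def2-SVP in the gas phase. Going from electronic energy to electronic energy with zero-point energy at B3LYP-D3(BJ)/def2-SVP in the gas phase lowers the barrier, counted from the reactant at its lowest located minimum, by 2.1 kcal/mol.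

Enthalpy is the next kind to look at, and here the step has a barrier of 35.4 kcal/mol in enthalpy above the reactant at its lowest located minimum at ωB97M-V/def2-TZVP//B3LYP-D3(BJ)/def2-SVP in the gas phase. Going from electronic energy to enthalpy at B3LYP-D3(BJ)/def2-SVP in the gas phase lowers the barrier, counted from the reactant at its lowest located minimum, by 2.0 kcal/mol.

Free energy comes next, and the step has a barrier of 35.2 kcal/mol in free energy (harmonic, 1 atm) above the reactant at its lowest located minimum at ωB97M-V/def2-TZVP//B3LYP-D3(BJ)/def2-SVP in the gas phase. Going from electronic energy to free energy (harmonic, 1 atm) at B3LYP-D3(BJ)/def2-SVP in the gas phase lowers the barrier, counted from the reactant at its lowest located minimum, by 2.2 kcal/mol.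

The low modes can be treated another way, and the step then has a barrier of 35.2 kcal/mol in free energy (low modes after Grimme, 1 atm) above the reactant at its lowest located minimum at ωB97M-V/def2-TZVP//B3LYP-D3(BJ)/def2-SVP in the gas phase. Going from electronic energy to free energy (low modes after Grimme, 1 atm) at B3LYP-D3(BJ)/def2-SVP in the gas phase lowers the barrier, counted from the reactant at its lowest located minimum, by 2.2 kcal/mol.

The standard state is the last thing to vary. On the harmonic count the step has a barrier of 35.2 kcal/mol in free energy (harmonic, 1 M) above the reactant at its lowest located minimum at ωB97M-V/def2-TZVP//B3LYP-D3(BJ)/def2-SVP in the gas phase. On the low-mode count it has a barrier of 35.2 kcal/mol in free energy (low modes after Grimme, 1 M) above the reactant at its lowest located minimum at ωB97M-V/def2-TZVP//B3LYP-D3(BJ)/def2-SVP in the gas phase.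

Now the starting point. One molecule goes in, so the count starts from that molecule alone. The count can also start at a second point, and from there the step has a barrier of 37.1 kcal/mol in electronic energy above the minimum at the reactant end of the path at ωB97M-V/def2-TZVP//B3LYP-D3(BJ)/def2-SVP in the gas phase.

What remains is where the step leads. The step carries a reaction energy of 2.2 kcal/mol in electronic energy between the minima at the two ends of the path at B3LYP-D3(BJ)/def2-SVP in the gas phase. It also carries a reaction energy of 7.2 kcal/mol in electronic energy between the minima at the two ends of the path at ωB97M-V/def2-TZVP//B3LYP-D3(BJ)/def2-SVP in the gas phase.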